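On seeing the structures, the forecaster thought of an ene-type step. The two reactants are `N=[C:7]=[N:3][CH:1]=[CH2:5]` and `O=[CH:8]O`, and the single product is `[H]/N=[C:7](/[N:3]=[CH:1]\[CH3:5])[C:8](=O)O`. As drawn, C5-H8 forms, C8-C7 forms, and C8-H8 breaks. Within the vinyl carbodiimide, C5-C1 drops to a single bond, C1-N3 rises to a double bond, and C7-N3 drops to a single bond. At the transition state the reacting atoms form a ring of six atoms.

The forecaster reasoned that the formyl carbon-hydrogen bond is strong and not acidic. It reasoned that C8 and C7 are both electrophilic, so that joining them would be mismatched in polarity. In the forecaster's view C5 would prefer a proton, and the forecaster judged that H8 is not protic. The forecaster concluded that no strong stabilisation by charge transfer would be available, so that the barrier should be high. For the geometry, the forecaster pictured the hydrogen roughly between its two carbons. It expected H8 to sit somewhat closer to C8 than to C5. The forecaster argued that both bonds to H8 would be heavily reorganised, so that the transition state should count as central.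

The energies are electronic energies at B3LYP-D3/TZVP in the gas phase, each side as the set optimised it, each molecule on its own: the energies and the saddle point come from the RGD1 data set, which assigned the saddle point to this reaction with a trained classifier and reports no path followed from it at a DFT level. Ours are the bond orders (Wiberg, IAO basis) and the IAO charges, at B3LYP-D3(BJ)/def2-SVP on the set's geometries.

The hydrogen is the natural place to begin, and its new bond comes up before its old one. The optimised saddle point has a C5-H8 distance of 1.35 Å at the transition state. On this forming bond, the forecast of 1.45 Å for C5-H8 is 0.10 Å longer than the calculated value and counts as a hit. The bond that gives up the hydrogen appears with a C8-H8 distance of 1.44 Å. The forecast of 1.35 Å for C8-H8 is 0.09 Å shorter than the calculated value and counts as a hit. The guess that H8 would sit closer to C8 does not hold, however: it sits closer to C5. The third changing contact, between the two carbons, is found as a C8-C7 distance of 2.20 Å.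

Bond orders describe the same picture in another currency. Around the hydrogen the analysis gives C5-H8 with a bond order of 0.48 and C8-H8 with a bond order of 0.41. Expressed as shares of the change between reactant and product, C5-H8 has made 50% of its change in bond order, and C8-H8 has made 54% of its change in bond order. For the carbon-carbon contact, C8-C7 has made 31% of its change in bond order. Within the four-atom unit of the carbodiimide partner the analysis finds C5-C1 with a bond order of 1.35, C1-N3 with a bond order of 1.44 and C7-N3 with a bond order of 1.48. The spread among the bonds is condensed into a synchronicity of 0.84 at the transition state. On average the three forming and breaking bonds stand at 45% of their change in bond order at the transition state. Regarding the position of the saddle point, the blind forecast that the transition state would be central holds: the saddle point is central.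

What these data show is one stationary structure and the two sides assigned to it. The energies remain. The two sides differ by a reaction energy of -21.9 kcal/mol. For the back reaction the data set implies a reverse barrier above the product that comes to 59.5 kcal/mol. In the forward direction the calculation gives a barrier of 37.6 kcal/mol above the separate reactants. Here the blind forecast of 57.0 kcal/mol for the barrier lies 19.4 kcal/mol over the calculated value. A second calculation, at the more reliable ωB97M-V/def2-TZVP//B3LYP-D3(BJ)/def2-SVP and with each molecule at its lowest located minimum, gives this step a forward barrier of 44.9 kcal/mol.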